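The bond that has to be broken in `C[C:9]1(C)[CH:2]=[CH:7][C:8](c2cccc(Cl)c2)=[CH:4][S:6]1>>C[C:9](C)=[CH:2]/[CH:7]=[C:8](/c1cccc(Cl)c1)[CH:4]=[S:6]` is S6-C9, between the ring sulfur and the saturated ring carbon, and the bonds to be made are double bonds along the chain that opens.

As drawn, from left to right, this step is a six-electron ring opening of a 2H-thiopyran, in which the bond from sulfur to the saturated ring carbon breaks, to an open-chain thiocarbonyl compound with a cis middle double bond.

The reactant is a neutral ring of six atoms, read round from sulfur as S6, C4, C8, C7, C2 and C9. S6 is bonded to C4 and C9 and carries nothing else. C9 bears two methyl groups and is bonded to C2 as well as to S6, which gives it four single bonds and leaves it with no hydrogen. Two carbon-carbon double bonds stand in the ring, C2-C7 and C8-C4, joined through the single bond C7-C8. C2, C7 and C4 each bear one hydrogen. C8 bears the aryl group, a phenyl ring with chlorine meta to the carbon attached to C8.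

In the product the ring is open, and S6 and C9 are the two ends of the chain. S6-C4 rises to a double bond, and S6, now bonded to C4 alone, is the sulfur of a thiocarbonyl group. C9-C2 rises to a double bond, which makes C9 an alkene end bearing its two methyl groups. C7-C8 rises to a double bond in the middle of the chain, while C2-C7 and C8-C4 each drop to a single bond.

Barriers from the reactant at its lowest located minimum, in electronic energy, in the gas phase, on geometries optimised at B3LYP-D3(BJ)/def2-SVP.

This step's barrier reads 30.6 kcal/mol at M06-2X/def2-TZVP and 31.9 kcal/mol at ωB97M-V/def2-TZVP, a move by +1.3 kcal/mol.

That move has a median of +1.2 kcal/mol in its class (290 steps computed alike) and runs from +0.8 kcal/mol to +1.4 kcal/mol in eight of ten: this step lies inside that span.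

The class's median added to the barrier at M06-2X/def2-TZVP estimates the barrier at ωB97M-V/def2-TZVP for a next step computed alike, 0.4 kcal/mol being the allowance: it held in eight of ten or more of these steps.

Left as it stands, this step's 30.6 kcal/mol at M06-2X/def2-TZVP lies 1.3 kcal/mol from its barrier at ωB97M-V/def2-TZVP; the sum with the median is 31.8 kcal/mol, 0.1 kcal/mol the distance left: within the allowance.

This step belongs to the 290 steps counted.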